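In `O=[C:7]=[CH:3]F.CCO[CH:5]=[CH2:8]>>CCO[C@@H:5]1[C:7](=O)[C@@H:3](F)[CH2:8]1` the bonds to make are C3-C8 and C7-C5. And what has to break? No bond goes completely: C3-C7 drops to a single bond and C5-C8 drops to a single bond.

Now read the partners atom by atom. The ketene `O=[C:7]=[CH:3]F` has a chain of oxygen, C7 and C3: C7 carries a double bond on each side, and C3 carries the fluorine and one hydrogen. The other partner, `[CH2:8]=[CH:5]OCC`, is an enol ether: C5 carries the ethoxy oxygen and one hydrogen, and C8 is the methylene end. Which carbon goes to which? The labels tell you: C7 pairs with C5, and C3 pairs with C8.

Follow that through and you arrive at `CCO[C@H:5]1[CH2:8][C@H:3](F)[C:7]1=O`, a cyclobutanone. Count the ring as drawn: C5, C7, C3, C8, four carbons. What has happened at each of them? C7 began with two double bonds; it keeps the one to oxygen and is now the ketone carbon of the ring, with C3 on one side and C5 on the other. C3 keeps its fluorine and its hydrogen, and C5 keeps its ethoxy group and its hydrogen. C8 keeps both hydrogens and is now bonded to C3 and to C5.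

What about the rest of the atoms? The carbon-fluorine bond and the ethoxy group pass through unchanged, and every atom of both partners ends up in the product; nothing leaves. So the whole change lies at those four carbons, in the same step, and one saddle point connects the complex of the partners with the cyclobutanone. How high is it?

Energies are electronic, at B3LYP-D3(BJ)/def2-SVP; the barrier is counted from the complex of the two partners; each number in a solvent rests on single points at the gas-phase geometries and is set against the gas phase; 0.5 kcal/mol or less counts as about the same. For this step the calculation finds a barrier of 14.9 kcal/mol in the gas phase. With the conductor-like model, acetonitrile lowers the barrier by 3.4 kcal/mol; toluene lowers it by 1.8 kcal/mol. With SMD, acetonitrile lowers the barrier by 3.7 kcal/mol; toluene lowers it by 2.0 kcal/mol. Which of the two continuum models is used, the conductor-like one or SMD, moves the barrier by no more than 0.5 kcal/mol for either solvent. As drawn, C3 and C5 are the two stereocentres of `CCO[C@H:5]1[CH2:8][C@H:3](F)[C:7]1=O`. Charges are IAO charges. The labelled atoms are C3, C5, C7 and C8, the carbons of the ring in the product as drawn; at them C3-C8 forms, C7-C5 forms, C3-C7 drops to a single bond and C5-C8 drops to a single bond. The labelled atoms bear 0.25 e less charge, whatever its sign, at the transition state than at the reactant end of the path. In every 100 steps computed alike whose labelled atoms bear over 0.10 e less charge, signs aside, at the transition state, acetonitrile in the conductor-like model lowers the barrier in 31, raises it in 33 and leaves it about the same in 36: this step belongs to the 31 with the lower barrier; in SMD acetonitrile lowers this step's barrier.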